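Which bonds have to be made and which broken is read off the labels of the reaction `CC(=O)[C:4](C)=[N+:7]=[N-:1].COC[N:8]=[CH2:5]>>COC[N:8]1[N:1]=[N:7][C@:4](C)(C(C)=O)[CH2:5]1`. As drawn, from left to right, this step is a 1,3-dipolar cycloaddition of a diazo compound to an imine. Two bonds have to be made, C4-C5 and N1-N8. No atom leaves either molecule, and no link between two atoms is severed. The diazo compound `CC(=O)[C:4](C)=[N+:7]=[N-:1]` contains a chain of three atoms, C4, N7 and N1. C4 is the carbon end of that chain: it carries a methyl group and an acetyl group, has no hydrogen, and is joined to N7 by a double bond. N7, the middle atom, bears the formal positive charge. N1, the terminal atom, bears the formal negative charge and has N7 as its sole neighbour. The imine `COC[N:8]=[CH2:5]` has a methylene end at C5, with two hydrogens and no other substituent, and its nitrogen N8 carries a methoxymethyl group; C5 and N8 are joined by a double bond. In this step C5 of the imine becomes bonded to C4 of the diazo compound, and N8 of the imine becomes bonded to the terminal N1. C4-N7 drops to a single bond, and C5-N8 drops to a single bond. N7-N1 is drawn as a double bond on both sides of the arrow. The product `COC[N:8]1[N:1]=[N:7][C@:4](C)(C(C)=O)[CH2:5]1` holds a new five-membered ring of C4, C5, N8, N1 and N7, and no atom in it bears a formal charge. C4 now bears the methyl group, the acetyl group, N7 and C5, and is drawn with one defined configuration. Geometries from B3LYP-D3(BJ)/def2-SVP; on them electronic energies in the gas phase, barriers from the separated molecules. +3.6 kcal/mol: by so much this step's barrier moves from B3LYP-D3(BJ)/def2-SVP, 13.9 kcal/mol, to B3LYP-D3(BJ)/def2-TZVP, 17.5 kcal/mol. In its class, 61 steps computed alike, the same change comes to +3.3 kcal/mol in the median and to between +2.3 kcal/mol and +4.9 kcal/mol in eight of ten: this step lies inside that span. For a next step of this class computed alike: add the class's median to the barrier at B3LYP-D3(BJ)/def2-SVP and allow for 1.6 kcal/mol: in eight of ten or more of these steps the sum lay that near the barrier at B3LYP-D3(BJ)/def2-TZVP. For this step the sum is 17.2 kcal/mol and the barrier at B3LYP-D3(BJ)/def2-TZVP 17.5 kcal/mol: 0.3 kcal/mol apart, within the allowance; without the median added the miss is 3.6 kcal/mol; this step is itself among the 61 steps counted.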